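The case under discussion is `O=C([N:7](C1CCC1)[C@@H:2]1[CH2:5][CH2:6][CH2:3][C@@H:1]([CH2:8]1)[NH2:4])c1c(OCc2ccccc2)cccc1`. At one end lies a benzyl group, whose methylene carbon binds an ether oxygen on a benzene ring. Beside that oxygen, the same ring carries a carbonyl carbon, which leads to the amide nitrogen N7. This nitrogen bears a cyclobutane ring and also binds C2 of a cyclohexane ring. That ring runs C1-C3-C6-C5-C2-C8 and closes back to C1, with the free amino nitrogen N4 on C1 and the methylene C8 between the two substituted carbons. The motion is a cyclohexane ring passing out of its chair. How do N4 and N7 sit on this ring, what shape does the ring reach, how far does it pucker along the way, and what energy does the passage demand? OrbMol v2 (a neural network potential) supplied the energies and geometries. N4 on C1 is equatorial and N7 on C2 is equatorial in the starting chair. The two minima are a chair and a twist-boat. In the chair the total pucker of the ring is 0.58 Å, at the top of the barrier 0.61 Å, in the twist-boat 0.80 Å. Energies are gas-phase electronic energy, measured from the first minimum. Leaving its first shape, the ring makes a climb of 10.4 kcal/mol to the saddle point. The path was traced from one starting conformer. The second minimum sits 5.7 kcal/mol above the first. The potential was fitted to ωB97M-V with def2-TZVPD. The twist-boat faces a return barrier of 4.7 kcal/mol. Other ways out of this chair, and the other chair, were not computed.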